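The groups at the reacting atoms can be read from the reaction as drawn: `[BH3-:7][NH3+:9].Cc1ccc(/[CH:3]=[N:8]/C)cc1>>[BH2:7][NH2:9].Cc1ccc([CH2:3][NH:8]C)cc1`. As drawn, from left to right, this step is a transfer of two hydrogens from an amine borane to an imine.

The imine carbon C3 carries one hydrogen and a benzene ring, and that ring has a methyl group para to C3. The imine nitrogen N8 carries a methyl group and no hydrogen. A double bond joins C3 and N8, and the imine has no formal charge.

The amine borane consists of boron B7 and nitrogen N9, joined by a single bond, with three hydrogens on each of the two atoms. As drawn, B7 bears a formal negative charge and N9 a formal positive charge, and the molecule as a whole is neutral. One hydrogen moves from each end: H7 from B7 and H9 from N9. The other two hydrogens on B7 and the other two on N9 stand on the same atoms on both sides of the arrow.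

Two bonds break, B7-H7 and H9-N9, both in the amine borane. Two bonds form, H7-C3 and H9-N8, both at the imine unit. The boron end of the amine borane is thus paired with the imine carbon, and its nitrogen end with the imine nitrogen. C3-N8 drops to a single bond. The drawing shows no new bond between B7 or N9 and any heavy atom of the imine, and B7 and N9 remain bonded to each other.

On the right of the arrow, the imine has become a secondary amine: C3 bears two hydrogens, and N8 bears the former H9 beside its methyl group. B7 and N9 each bear two hydrogens, and neither carries a formal charge.

B3LYP-D3(BJ)/def2-SVP for energies, geometries and harmonic frequencies alike, ideal gases at 298.15 K and 1 atm each; in this class two molecules meet at the saddle point, and barriers count from the separated molecules. Added here are the changes in zero-point energy and thermal enthalpy and the entropy term, which is minus the temperature times the change in entropy. The barrier goes from 7.0 kcal/mol in electronic energy to 15.7 kcal/mol in free energy: by +8.7 kcal/mol. By itself the entropy term is +11.4 kcal/mol: two molecules that moved freely are one unit at the saddle point, and that motion is now vibration. In the 51 reactions counted for this class the median correction is +10.0 kcal/mol, four in five from +9.1 kcal/mol to +11.7 kcal/mol; here it lies under that range. Among these reactions a correction of +10.0 kcal/mol brought the electronic barrier to the one in free energy, within a margin of 1.7 kcal/mol, in at least four cases in five. Here: 17.0 kcal/mol by the sum, 15.7 kcal/mol by the calculation: 1.3 kcal/mol apart, inside the margin; the margin is the longer of that range's two sides from the median, so a reaction beyond the end nearer the median can still lie inside it. On the same geometries the more reliable ωB97M-V/def2-TZVP gives this step an electronic barrier of 14.0 kcal/mol.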